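`C[C:5](=[CH2:2])[O:4][CH2:6]/[CH:7]=[CH:3]/c1ccc([N+](=O)[O-])cc1`

I start with the groups. C5 carries a methyl group and a double bond to the methylene end C2. O4 joins C5 to the methylene C6. C6 is bonded to C7, and C7 has a double bond to C3. C3 carries the para-nitrophenyl group.

I write the step out: `C[C:5](=[CH2:2])[O:4][CH2:6]/[CH:7]=[CH:3]/c1ccc([N+](=O)[O-])cc1>>C[C:5]([CH2:2][C@@H:3](c1ccc([N+](=O)[O-])cc1)[CH:7]=[CH2:6])=[O:4]`.

As drawn, from left to right, this step is a Claisen-type [3,3]-sigmatropic rearrangement of an allyl vinyl or allyl aryl ether, sulfide or amine.

I commit to the bonds. C2-C3 forms and O4-C6 breaks. C5-O4 rises to a double bond, and C2-C5 drops to a single bond. C6-C7 rises to a double bond, and C7-C3 drops to a single bond. At the transition state the reacting atoms form a ring of six atoms, a boat.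

How high should this climb be? The forecaster expected the boat to cost energy through extra eclipsing. It reasoned that the methyl group on C5 would stabilise partial positive character there, and that this would lower the barrier somewhat. The forecaster reasoned that the aryl group would raise the barrier, since its conjugation with the C7-C3 double bond would be lost. How far down should the step end? The forecaster argued that a carbonyl double bond and a new carbon-carbon single bond should make the step run well downhill. It thought the lost conjugation would temper that.

Now I need a real number. The setting, unless another is named: electronic energy, ωB97M-V/def2-TZVP//B3LYP-D3(BJ)/def2-SVP, the gas phase, with a barrier measured from the reactant at its lowest located minimum.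

The calculation gives a barrier of 36.3 kcal/mol at ωB97M-V/def2-TZVP//B3LYP-D3(BJ)/def2-SVP in the gas phase, in electronic energy, above the reactant at its lowest located minimum. The blind forecast of 33.0 kcal/mol for the barrier in electronic energy above the reactant at its lowest located minimum at ωB97M-V/def2-TZVP//B3LYP-D3(BJ)/def2-SVP in the gas phase was 3.3 kcal/mol too low.

I go through the kinds of energy, one at a time. Zero-point energy goes in to give a barrier of 34.6 kcal/mol at ωB97M-V/def2-TZVP//B3LYP-D3(BJ)/def2-SVP in the gas phase, in electronic energy with zero-point energy, above the reactant at its lowest located minimum. Next comes a barrier of 34.3 kcal/mol at ωB97M-V/def2-TZVP//B3LYP-D3(BJ)/def2-SVP in the gas phase, in enthalpy, above the reactant at its lowest located minimum. Then I reach a barrier of 35.8 kcal/mol at ωB97M-V/def2-TZVP//B3LYP-D3(BJ)/def2-SVP in the gas phase, in free energy (harmonic, 1 atm), above the reactant at its lowest located minimum.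

The treatment of low modes after Grimme gives each vibration an entropy between that of a harmonic oscillator and that of a free rotor, closer to the rotor the softer the vibration, while zero-point energy and enthalpy stay harmonic. That treatment gives a barrier of 35.3 kcal/mol at ωB97M-V/def2-TZVP//B3LYP-D3(BJ)/def2-SVP in the gas phase, in free energy (low modes after Grimme, 1 atm), above the reactant at its lowest located minimum.

Now I keep the geometries and change the level. One set of structures, the saddle point and the minima on both sides as optimised at B3LYP-D3(BJ)/def2-SVP, gives a barrier in electronic energy above the reactant at its lowest located minimum in the gas phase of 30.1 kcal/mol at B3LYP-D3(BJ)/def2-SVP, 28.2 kcal/mol at B3LYP-D3(BJ)/def2-TZVP, 34.6 kcal/mol at ωB97X-D/6-311+G(d,p) and 36.3 kcal/mol at ωB97M-V/def2-TZVP.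

Last, I put a continuum around the molecule. At B3LYP-D3(BJ)/def2-SVP, in electronic energy, a conductor-like polarizable continuum model of acetonitrile in place of the gas phase lowers the barrier, counted from the reactant at its lowest located minimum, by 1.7 kcal/mol.

Now the other solvent. At B3LYP-D3(BJ)/def2-SVP, in electronic energy, a conductor-like polarizable continuum model of toluene in place of the gas phase moves the barrier, counted from the reactant at its lowest located minimum, by 0.9 kcal/mol: the two values count as about the same.

Where does the step lead? I find a -15.6 kcal/mol reaction energy at ωB97M-V/def2-TZVP//B3LYP-D3(BJ)/def2-SVP in the gas phase, in electronic energy, between the minima at the two ends of the path. The blind forecast of -15.0 kcal/mol for the reaction energy in electronic energy between the reactant and the product, each at its lowest located minimum at ωB97M-V/def2-TZVP//B3LYP-D3(BJ)/def2-SVP in the gas phase was 1.5 kcal/mol too high, which counts as a hit.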